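In the reactant `C[C:7](C[CH:5](O)[CH2:1][CH3:8])=[O:4]` the carbonyl carbon C7 bears a methyl group and the oxygen O4, and one unlabelled methylene group links it to C5. C5 carries a hydroxyl group and an ethyl chain made of C1 and C8, and H8 is one of the hydrogens on the terminal carbon C8. The products are the cyclopropane diol `C[C:7]1([OH:4])C[CH:5]1O` and ethene `[CH2:8]=[CH2:1]`. Reading from one side to the other gives the list of changes. C5-C7 forms and closes the three-membered ring of the diol. O4-H8 forms and turns the carbonyl oxygen into a hydroxyl group. C5-C1 breaks and C8-H8 breaks, which frees the two-carbon unit. C1-C8 rises to a double bond, and C7-O4 drops to a single bond. At the saddle point the reacting atoms C7, O4, H8, C8, C1 and C5 form a ring of six atoms, so that all of these changes belong to the same step.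

How high is the barrier of such a step, and how does the number depend on the level at which it is evaluated? The saddle point and the minima on both sides were optimised at one level only, and every other level is a single point on those geometries. A convention comes before any energy: the level is B3LYP-D3(BJ)/def2-SVP in the gas phase and the energies are given in electronic energy, unless something else is named; a barrier is counted from the minimum at the reactant end of the path. For the geometry's own level the calculation finds a barrier of 90.2 kcal/mol in electronic energy above the minimum at the reactant end of the path at B3LYP-D3(BJ)/def2-SVP in the gas phase. Between the two ends of the path lies a reaction energy of 49.6 kcal/mol in electronic energy between the minima at the two ends of the path at B3LYP-D3(BJ)/def2-SVP in the gas phase.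

What remains when the dispersion term is left out? The single points then give a barrier of 91.3 kcal/mol in electronic energy above the minimum at the reactant end of the path at B3LYP/def2-SVP//B3LYP-D3(BJ)/def2-SVP in the gas phase, along with a reaction energy of 47.8 kcal/mol in electronic energy between the minima at the two ends of the path at B3LYP/def2-SVP//B3LYP-D3(BJ)/def2-SVP in the gas phase. As for the term itself, at B3LYP-D3(BJ)/def2-SVP, in electronic energy, the D3(BJ) dispersion term lowers the barrier, counted from the minimum at the reactant end of the path, by 1.1 kcal/mol.

What does the third level say of the same step? Here the result is a barrier of 92.2 kcal/mol in electronic energy above the minimum at the reactant end of the path at M06-2X/def2-TZVP//B3LYP-D3(BJ)/def2-SVP in the gas phase, and the two ends are separated by a reaction energy of 44.5 kcal/mol in electronic energy between the minima at the two ends of the path at M06-2X/def2-TZVP//B3LYP-D3(BJ)/def2-SVP in the gas phase. Set against the geometry's own level, going from B3LYP-D3(BJ)/def2-SVP to M06-2X/def2-TZVP//B3LYP-D3(BJ)/def2-SVP, in electronic energy in the gas phase, raises the barrier, counted from the minimum at the reactant end of the path, by 2.0 kcal/mol.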